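What can anyone know before a single number exists? The forecaster saw the structures, the bonds that change, the level and the medium, and it saw no energy, no length and no charge. The step on view is this: `COC[C:9]1=[C:3](OC)[CH2:5][S:2](=O)(=O)[CH2:4]1>>COC[C:9]([C:3](OC)=[CH2:5])=[CH2:4].O=[S:2]=O`. As drawn, from left to right, this step is a cheletropic loss of sulfur dioxide from a 3-sulfolene to a diene. The drawing itself can be read with care. The ring holds five atoms: C9, C3, C5, S2 and C4. The methoxy group stands on C3 and the methoxymethyl group stands on C9, so neither group sits on a carbon bonded to sulfur. C5-S2 and C4-S2 break, and the sulfur leaves with its two oxygens. C5-C3 rises to a double bond, C9-C4 rises to a double bond, and C3-C9 drops to a single bond.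

From here on, everything rests on inference. The forecaster reasoned that the cost would lie almost entirely in the two breaking bonds. It argued that growing delocalization over the four carbons would repay part of that cost. The stability of the expelled sulfur dioxide should repay some more. The forecaster thought that the methoxy group on C3 could push density into the forming diene. It judged that the methoxymethyl group on C9 would do little. The forecaster concluded that the substituents would leave the barrier close to that of the bare ring. On the geometry, the forecaster expected both carbon-sulfur bonds to stretch before the diene took over. It expected C5-S2, on the side of the methoxy group, to run slightly ahead of C4-S2. The forecaster reasoned that the bonds would be partly broken and the diene partly formed at a similar stage. It concluded that the transition state would be central.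

Each of these claims needs its own test, and the height of the climb comes first. Energies are given in electronic energy at PBE0-D3(BJ)/def2-TZVP//B3LYP-D3(BJ)/def2-SVP in the gas phase, unless something else is named, and a barrier is counted from the reactant at its lowest located minimum. Does a surrounding medium shift that height? Going from the gas phase to the SMD (solvation model based on density) continuum model of acetonitrile at B3LYP-D3(BJ)/def2-SVP, in electronic energy, moves the barrier, counted from the reactant at its lowest located minimum, by 0.8 kcal/mol, which counts as about the same. The second medium comes next: going from the gas phase to the SMD (solvation model based on density) continuum model of toluene at B3LYP-D3(BJ)/def2-SVP, in electronic energy, moves the barrier, counted from the reactant at its lowest located minimum, by 0.5 kcal/mol, which counts as about the same. How much then hangs on the functional and the basis set? With the saddle point and the minima on both sides kept as optimised at B3LYP-D3(BJ)/def2-SVP, the barrier in electronic energy above the reactant at its lowest located minimum in the gas phase comes to 17.5 kcal/mol at B3LYP-D3(BJ)/def2-SVP, 23.2 kcal/mol at B3LYP-D3(BJ)/def2-TZVP, 26.8 kcal/mol at ωB97X-D/6-311+G(d,p), 25.9 kcal/mol at ωB97X-D/def2-SVP and 30.1 kcal/mol at PBE0-D3(BJ)/def2-TZVP. The blind forecast of 34.0 kcal/mol for the barrier in electronic energy above the reactant at its lowest located minimum at PBE0-D3(BJ)/def2-TZVP//B3LYP-D3(BJ)/def2-SVP in the gas phase was 3.9 kcal/mol too high.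

The next thing to pin down is the geometry of the saddle point, which carries a single imaginary frequency of 283i cm-1. The calculation starts the bond beside the methoxy-bearing carbon with C5-S2 at 1.84 Å at the reactant end of the path and brings it to C5-S2 at 2.08 Å at the transition state. The forecast of 2.40 Å for C5-S2 was 0.32 Å too long. The bond on the opposite side of the sulfur runs from C4-S2 at 1.83 Å at the reactant end of the path to C4-S2 at 2.41 Å at the transition state. The forecast of 2.32 Å for C4-S2 was 0.09 Å too short, which counts as a hit. Set side by side, C4-S2 at the transition state, 2.41 Å, is longer than C5-S2, 2.08 Å.

A length alone leaves a question open: how much bonding remains at that point? Bond orders are Wiberg bond orders in the IAO basis and charges are IAO charges, at B3LYP-D3(BJ)/def2-SVP. The two breaking bonds show C5-S2 with a bond order of 0.50 at the transition state and C4-S2 with a bond order of 0.31. The carbon frame shows C5-C3 with a bond order of 1.21, C9-C4 with a bond order of 1.40 and C3-C9 with a bond order of 1.40. What happens to the charge on the departing sulfur? The calculation has a charge of 1.93 e on S2 at the reactant end of the path and then a charge of 1.54 e on S2 at the transition state. How far has each breaking bond come in its change? C5-S2 stands at 36% of its change in bond order, and C4-S2 stands at 60% of its change in bond order. The forecast that C5-S2 would run slightly ahead does not hold: C4-S2 leads. The two breaking bonds have made 48% of their change in bond order on average. As for the overall look of the saddle point, the blind forecast that the transition state would be central holds: the transition state is central.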